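The forecaster could see the drawn structures, the bonds that change and the question asked, and it could see no number from the calculation. The step as drawn: `[c:6]1(cc2c(oc(Cc3ccccc3)cc2=O)[cH:3][cH:7]1)OS(=O)(=O)N.[CH3:4]>>[CH3:4][C@H:7]1[CH:3]=c2oc(Cc3ccccc3)cc(=O)c2=C[C:6]1OS(N)(=O)=O`. The drawing shows an attack of a small carbon radical at a carbon of a six-membered aromatic ring.

Reading the drawing as a synthetic chemist, I see a substrate with two fused six-membered rings. One ring is carbocyclic, and the other holds a ring oxygen, a carbonyl group and a benzyl group. In the carbocyclic ring, C7 bears a hydrogen and is bonded to C3 and C6, and C6 carries the oxygen of the sulfamate group. One bond forms, C7-C4, between that ring carbon and the carbon of the methyl radical. In the product C7 has four single bonds, and C6 is drawn as the radical centre.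

The forecaster reasoned from methyl adding to a plain benzene ring. It assumed that methyl should be a nearly neutral radical, so polar effects should stay slight. It thought the unpaired electron should spread over the remaining ring atoms and on into the carbonyl-bearing ring. The forecaster reasoned that the fused system should have less aromatic character to lose than benzene. It thought the sulfamate oxygen on C6 should give slight help through its lone pair. It also thought the electron-poor ring should suit such a radical. The forecaster concluded that the barrier should be a little below that for the plain benzene ring. It reasoned that the step should release energy, and that the transition state should therefore come early with C7-C4 long.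

Now the calculation. The measure is gas-phase electronic energy, from the separate molecules. The source of energies and coordinates is a neural network potential named OrbMol v2.

What I want to know first is the height. For the addition of the methyl radical to C7, the calculation returns a barrier of 6.2 kcal/mol. The blind forecast of 7.0 kcal/mol for the barrier proved 0.8 kcal/mol too high. The step as a whole comes to a -20.1 kcal/mol reaction energy, between the separate, relaxed molecules of both sides. The path started from a single initial conformer.

Then the structures. C6-C7 and C7-C3 are aromatic ring bonds in the substrate and are drawn as single bonds in the product. The optimised structures have C6-C7 measuring 1.40 Å at the reactant end, C6-C7 at 1.42 Å at the transition state and C6-C7 at 1.49 Å at the path's end. The other ring bond shows C7-C3 measuring 1.38 Å at the path's reactant end, C7-C3 at 1.40 Å at the saddle and C7-C3 at 1.49 Å at the path's product end. For the new bond the computation gives C7-C4 measuring 1.54 Å in the path's last minimum and C7-C4 at 2.21 Å at the saddle point. The guess of 2.30 Å for C7-C4 ended up 0.09 Å too long. The potential imitates ωB97M-V with def2-TZVPD. A fit to DFT on steps of this kind raised the energy of the separated reactants by four tenths of a kcal/mol.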